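Student: How high is the barrier for moving this ring proton with the help of a water molecule, and what do the bond lengths look like at the saddle point?

Tutor: On seeing `c1([c:7]([nH:3]c(=O)n(c1)[C@H]1C[C@@H]([C@H](O1)CO)O)=[O:1])CC(=O)N.[OH2:2]>>[OH:1][c:7]1[n:3]c(=O)n(cc1CC(N)=O)[C@H]1C[C@H](O)[C@@H](CO)O1.[OH2:2]` the forecaster thought of the water as a carrier that would accept H3 on O2 and give H2 to O1. The drawing shows a proton shift from a nitrogen to the oxygen of the carbonyl group beside it, with water carrying the proton. The forecaster had the drawings, the changing bonds, the method and the questions, and no number.

It reasoned that a closed cycle through the water should bring both hydrogen transfers closer to linear than an unassisted shift would. The forecaster expected an uphill step since the ring would give up a strong amide-type carbonyl group. It reasoned that the barrier should exceed that climb. The forecaster assumed that charge separation at the transition state would find no stabilization in the gas phase. The forecaster judged N3 fairly acidic because of the second ring carbonyl group and O1 a moderate base. The acetamide side chain was thought to be too remote to change the picture much.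

The forecaster inferred a late transition state from the uphill character of the step. H2 should then lie slightly beyond the midpoint on the side of O1. The forecaster expected O1-H2 to be shorter than the stretched H2-O2. The forecaster concluded with one value for the barrier and one for each of those two lengths.

Now to the calculation. A neural network potential named OrbMol v2 gave both geometries and energies. The potential approximates ωB97M-V/def2-TZVPD. A small network trained on like steps at the potential's target DFT level corrected each electronic energy. For the energies, the scale is gas-phase electronic energy, from the two partners' complex.

Take the two sides of the step together with their energy: the computation finds a reaction energy that comes to 9.7 kcal/mol from the first minimum to the last, the products lying together as one complex. For the height of the step, the saddle point gives a barrier of 19.9 kcal/mol. The blind guess of 18.0 kcal/mol for the barrier lay 1.9 kcal/mol too low. The barrier is counted from a single arrangement and conformer of the partners, and a lower one is not ruled out.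

Next come the bonds to hydrogen. The reactant has an N3-H3 distance of 1.02 Å at the reactant end beside an H2-O2 length of 0.97 Å at the start of the path. The product has an O1-H2 length of 0.99 Å at the product end and an H3-O2 distance of 0.98 Å at the product end of the path.

GFN2-xTB supplied the Wiberg bond orders. At the saddle point the bonds around H3 show N3-H3 with a bond order of 0.35 in the transition state and H3-O2 with a bond order of 0.52. The bonds around H2 show H2-O2 with a bond order of 0.45 and O1-H2 with a bond order of 0.39. The heavy atoms of the unit show N3-C7 with a bond order of 1.33 and C7-O1 with a bond order of 1.35.

Now the distances in that same structure. H3 lies between N3 and O2, with an N3-H3 separation of 1.33 Å at the saddle and an H3-O2 distance of 1.17 Å at the saddle. H2 lies between O2 and O1, and on the water side the computed structure has H2-O2 measuring 1.20 Å in the transition state. The forecast of 1.25 Å for H2-O2 turned out 0.05 Å too long. On the carbonyl side the saddle point has O1-H2 measuring 1.23 Å at the transition state. The guess of 1.17 Å for O1-H2 turned out 0.06 Å too short. The electronic energies include no zero-point energy, while a hydrogen moves in this step.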